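`c1coc(-[c:7]2[n:4][n:11][cH:9][n:8][n:5]2)c1.C[C:1]#[CH:6]`

What do people mean by "the barrier" of this step, when one saddle point seems to come with several numbers?

Look first at what sits on the reacting atoms: a furan ring on C7, one hydrogen on C9, a methyl group on C1 and one hydrogen on C6. C7 and C9 stand opposite each other in a six-membered ring that holds four nitrogens, and C1 and C6 are the two ends of a triple bond. Here is the step as drawn: `c1coc(-[c:7]2[n:4][n:11][cH:9][n:8][n:5]2)c1.C[C:1]#[CH:6]>>C[C:1]1=[CH:6][C@H:9]2[N:11]=[N:4][C@:7]1(c1ccco1)[N:5]=[N:8]2`. As drawn, from left to right, this step is a Diels-Alder reaction of an azine with an alkyne. Two bonds form, C7-C1 and C9-C6. In the bicyclic product N4-N11 and N5-N8 rise to double bonds, and C1-C6 ends as a double bond.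

Before any calculation, the forecaster reasoned that the ring with four nitrogens should be a poor electron donor and a good acceptor. The methyl group on C1 would help propyne a little as a partner, while the furan ring on C7 should work slightly against a fast reaction. The forecaster argued that an alkyne would need more distortion than an alkene to reach the transition state. The forecaster thought the adduct should lie below the separated molecules. The ring would give up its special stabilisation, but two strong carbon-carbon single bonds would form and a triple bond would become a double bond.

Now to your question. To put a number on the climb, we need one convention: what follows is electronic energy at ωB97M-V/def2-TZVP on geometries from B3LYP-D3(BJ)/def2-SVP in the gas phase, with each barrier counted from the separated molecules, wherever nothing else is named. The calculation gives the step a 17.7 kcal/mol barrier at ωB97M-V/def2-TZVP//B3LYP-D3(BJ)/def2-SVP in the gas phase, in electronic energy, above the separated molecules. The blind forecast of 22.0 kcal/mol for the barrier in electronic energy above the separated molecules at ωB97M-V/def2-TZVP//B3LYP-D3(BJ)/def2-SVP in the gas phase proved 4.3 kcal/mol too high.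

Next, ask where the count starts. Two partners can be counted from far apart or from the complex they form. From that complex, the same saddle point carries a 23.0 kcal/mol barrier at ωB97M-V/def2-TZVP//B3LYP-D3(BJ)/def2-SVP in the gas phase, in electronic energy, above the complex of the two partners. For the distance between the two starting points, counted from the complex of the two partners the barrier in electronic energy at B3LYP-D3(BJ)/def2-SVP in the gas phase is 7.1 kcal/mol higher than counted from the separated molecules. Keep basis-set superposition in mind: with a double-zeta basis, partners that sit close use each other's basis functions, so the complex and the saddle point both come out a few kcal/mol too low relative to the separated molecules.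

Now hold the structures still and change only the method. Side by side, level after level on the same structures (the saddle point and the minima on both sides, from B3LYP-D3(BJ)/def2-SVP), the barrier in electronic energy above the separated molecules in the gas phase reads 13.4 kcal/mol at B3LYP-D3(BJ)/def2-SVP, 10.3 kcal/mol at PBE0-D3(BJ)/def2-SVP, 16.7 kcal/mol at ωB97X-D/def2-SVP, 19.6 kcal/mol at ωB97X-D/def2-TZVP and 17.7 kcal/mol at ωB97M-V/def2-TZVP. Take the shifts one at a time. Set against B3LYP-D3(BJ)/def2-SVP, PBE0-D3(BJ)/def2-SVP//B3LYP-D3(BJ)/def2-SVP lowers the barrier, counted from the separated molecules, by 3.1 kcal/mol; both barriers are in electronic energy in the gas phase. In the opposite direction, set against B3LYP-D3(BJ)/def2-SVP, ωB97X-D/def2-SVP//B3LYP-D3(BJ)/def2-SVP raises the barrier, counted from the separated molecules, by 3.3 kcal/mol; both barriers are in electronic energy in the gas phase. The remaining shift of this kind is this one: set against B3LYP-D3(BJ)/def2-SVP, ωB97X-D/def2-TZVP//B3LYP-D3(BJ)/def2-SVP raises the barrier, counted from the separated molecules, by 6.2 kcal/mol; both barriers are in electronic energy in the gas phase.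

Where does the step lead? The path has a reaction energy of -28.4 kcal/mol at B3LYP-D3(BJ)/def2-SVP in the gas phase, in electronic energy, between the minima at the two ends of the path. It also has a reaction energy of -31.9 kcal/mol at ωB97M-V/def2-TZVP//B3LYP-D3(BJ)/def2-SVP in the gas phase, in electronic energy, between the minima at the two ends of the path. The step shows a reaction energy of -37.1 kcal/mol at ωB97M-V/def2-TZVP//B3LYP-D3(BJ)/def2-SVP in the gas phase, in electronic energy, between the separate, relaxed molecules of the two sides. The blind forecast of -28.0 kcal/mol for the reaction energy in electronic energy between the separate, relaxed molecules of the two sides at ωB97M-V/def2-TZVP//B3LYP-D3(BJ)/def2-SVP in the gas phase proved 9.1 kcal/mol too high.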